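The forecaster's first thought on seeing the structures was that the polar amide unit should dictate which ring bond leads. As drawn, from left to right, this step is a [2+2] cycloreversion of a beta-lactam to an alkene and an isocyanate. The reactant `O=[C:9]1[CH2:4][CH2:2][N:3]1c1ccc(F)cc1` holds a four-membered ring of C9, C4, C2 and N3, with the carbonyl oxygen on C9, the fluorinated aryl ring on N3, and two methylene groups at C4 and C2. The products are `O=[C:9]=[N:3]c1ccc(F)cc1` and `[CH2:4]=[CH2:2]`. As drawn, the ring bonds C2-N3 and C4-C9 break, while C4-C2 rises to a double bond and N3-C9 rises to a double bond.

Stretching C2-N3 was expected to let the nitrogen lone pair relax into the developing carbon-nitrogen double bond of the isocyanate. The forecaster reasoned that the carbonyl and the aryl ring would stabilise the growing negative character on that fragment. In the forecaster's view, C4-C9 would be cleaved only once the two methylene carbons leaned toward ethylene. C2-N3 should therefore be the longer and more advanced bond at the transition state, with C4-C9 lagging. The forecaster reasoned that a synchronous version of the step would be forbidden. It argued that only partial bond formation at the saddle point would compensate for breaking an N-alkyl carbon-nitrogen bond and a carbon-carbon bond. The forecaster expected delocalisation into the aryl group to lower the barrier somewhat. Both ring bonds were expected to be stretched and the product double bonds to be only partly formed, so the forecaster concluded that the transition state would be central.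

The calculation starts from a ring with C4-C9 measuring 1.54 Å at the reactant end of the path and C2-N3 measuring 1.47 Å. The optimised saddle point has a single imaginary frequency of 655i cm-1. For the carbon-carbon ring bond, the structure shows C4-C9 measuring 1.91 Å at the transition state; the forecast of 1.95 Å for C4-C9 is 0.04 Å longer than the calculated value and counts as a hit. On the nitrogen side stands C2-N3 measuring 2.26 Å; the forecast of 2.20 Å for C2-N3 is 0.06 Å shorter than the calculated value and counts as a hit.

The energies come next. The level is M06-2X/def2-TZVP//B3LYP-D3(BJ)/def2-SVP in the gas phase and the energies are given in electronic energy, unless something else is named; a barrier is counted from the minimum at the reactant end of the path. For the balance of the whole step, the calculation gives a reaction energy in electronic energy between the minima at the two ends of the path at M06-2X/def2-TZVP//B3LYP-D3(BJ)/def2-SVP in the gas phase that comes to 17.6 kcal/mol. The climb to the saddle point appears as a 60.9 kcal/mol barrier in electronic energy above the minimum at the reactant end of the path at M06-2X/def2-TZVP//B3LYP-D3(BJ)/def2-SVP in the gas phase. The blind forecast of 47.0 kcal/mol for the barrier in electronic energy above the minimum at the reactant end of the path at M06-2X/def2-TZVP//B3LYP-D3(BJ)/def2-SVP in the gas phase lies 13.9 kcal/mol under the calculated value.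

The remaining question concerns the bonding at the saddle point. The charges are IAO charges and the bond orders are of Wiberg's kind, in the IAO basis, at B3LYP-D3(BJ)/def2-SVP. The bond order of C2-N3 at the transition state, 0.21, is smaller than that of C4-C9, 0.44. The other two ring bonds carry a C4-C2 bond order of 1.43 at the transition state and an N3-C9 bond order of 1.50. C4-C9 has covered 53% of the way to its product bond order, and C2-N3 has covered 79% of the way to its product bond order. In the motion across the saddle point, of the stretching of the two breaking bonds in the imaginary mode, C4-C9 makes up 85%. The path runs in one stage, and along the path C2-N3 changes before C4-C9. On average the two breaking bonds stand at 66% of their change in bond order at the transition state. The blind forecast that the transition state would be central does not hold: this is a late transition state.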